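What the forecaster could see was the drawn reaction, `C[C:9](C)(C)[CH:4](C[OH:6])[C:1](O)=[O:2]>>C[C:9](C)(C)[C:1](O)([OH:2])[CH:4]1C[O:6]1`, together with the list of bonds that change and the conditions of the calculation; what it could not see was any energy, length or bond order. The drawn structures already say a good deal. In `C[C:9](C)(C)[CH:4](C[OH:6])[C:1](=[O:2])O` the carbon C4 carries three groups: the tert-butyl group through C9, the hydroxymethyl arm that ends in O6 and H6, and the carboxyl carbon C1. In `C[C:9](C)(C)[C:1](O)([OH:2])[CH:4]1C[O:6]1` the tert-butyl group stands on C1, and O6 is part of a three-membered ring with C4. To get from one to the other, C9-C4 breaks and C1-C9 forms, C4-O6 forms, and the proton H6 changes its oxygen: O6-H6 breaks and O2-H6 forms.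

The forecaster reasoned that all of this would happen at once around C4 and C1. It reasoned that an alkyl shift onto a carbonyl carbon, a ring closure and a proton transfer across a poorly aligned loop would each be costly. The forecaster argued that nothing would assist the shift, since the carbonyl group would not be protonated beforehand and no alkoxide would be formed. The barrier was therefore expected to lie above that of any ordinary thermal process. For the geometry, the forecaster pictured C9 roughly midway between C4 and C1. It expected the closing contact of O6 with C4 to be the shorter of the two forming bonds between heavy atoms, since ring closure onto a carbon being vacated should be advanced. The forecaster judged that breaking and forming would be comparably progressed, and the transition state was expected to be central.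

The geometry comes before the energies. At the optimised saddle point the reacting atoms form a ring of six atoms, and the structure has a single imaginary frequency of 692i cm-1. The migrating group is found with C9-C4 at 2.42 Å at the transition state and C1-C9 at 1.79 Å. The forecast of 2.10 Å for C1-C9 was 0.31 Å too long. For reference, the finished bond has C1-C9 at 1.56 Å at the product end of the path. The ring closure at the saddle point shows C4-O6 at 2.03 Å at the transition state. On this contact, the forecast of 1.95 Å for C4-O6 was 0.08 Å too short, which counts as a hit. The guess that C4-O6 would be shorter than C1-C9, however, did not hold. The proton is still found with O6-H6 at 1.07 Å and O2-H6 at 1.50 Å.

How far each bond has come is a question for bond orders, and a convention is needed: by bond order is meant the Wiberg bond order in the IAO basis, by charge the IAO charge, at B3LYP-D3(BJ)/def2-SVP. For the tert-butyl group, C9-C4 stands at 81% of its change in bond order at the transition state, and C1-C9 stands at 66% of its change in bond order. For the oxirane bond, C4-O6 stands at 34% of its change in bond order. The two bonds to H6 can be taken as a pair: O2-H6 and O6-H6 are about equally far along at the transition state, and along the path O2-H6 and O6-H6 change together. As for the sequence, along the path C4-O6 lags behind C9-C4, and along the path O6-H6 lags behind C9-C4. The motion at the saddle point itself is distributed differently: O2-H6 makes up 51% of the stretching of the several forming and breaking bonds in the imaginary mode, while C9-C4 makes up 2% of the stretching of the several forming and breaking bonds in the imaginary mode. Averaged over the five bonds, the several forming and breaking bonds have made 47% of their change in bond order on average at the transition state. Regarding the place of the saddle point on the path, the blind forecast that the transition state would be central holds: the saddle point is central.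

The energies remain, and they need their convention too: the level is M06-2X/def2-TZVP//B3LYP-D3(BJ)/def2-SVP in the gas phase and the energies are given in electronic energy, unless something else is named; a barrier is counted from the minimum at the reactant end of the path. The product end is reached with a reaction energy of 31.0 kcal/mol in electronic energy between the minima at the two ends of the path at M06-2X/def2-TZVP//B3LYP-D3(BJ)/def2-SVP in the gas phase. For the climb, the other two functionals come out with a barrier in electronic energy above the minimum at the reactant end of the path at B3LYP-D3(BJ)/def2-SVP in the gas phase that comes to 90.1 kcal/mol and with a barrier in electronic energy above the minimum at the reactant end of the path at ωB97M-V/def2-TZVP//B3LYP-D3(BJ)/def2-SVP in the gas phase that comes to 93.1 kcal/mol. The reference value is a barrier in electronic energy above the minimum at the reactant end of the path at M06-2X/def2-TZVP//B3LYP-D3(BJ)/def2-SVP in the gas phase that comes to 93.9 kcal/mol. Here the blind forecast of 75.0 kcal/mol for the barrier in electronic energy above the minimum at the reactant end of the path at M06-2X/def2-TZVP//B3LYP-D3(BJ)/def2-SVP in the gas phase was 18.9 kcal/mol too low.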